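What sits on the reacting atoms? In `[N-:7]=[N+:1]=[CH:9]c1ccc(Cl)cc1` the carbon C9 carries one hydrogen and a para-chlorophenyl ring, and it is joined to N1, which bears the formal positive charge. N1 in turn is joined to the terminal N7, which bears the negative one. In `C[C:4]#[C:5]Br` the triple bond runs between C4, which carries a methyl group, and C5, which carries the bromine.

Which bonds must change to reach `C[C:4]1=[C:5](Br)[C@@H:9](c2ccc(Cl)cc2)[N:1]=[N:7]1`? C9-C5 forms and N7-C4 forms, so a ring closes. The reacting atoms C9, N1, N7, C4 and C5 make up a ring of five atoms at the transition state. In the drawn product C9-N1 drops to a single bond, and C5-C4 drops to a double bond.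

How high would one put the climb from the structures alone? The forecaster reasoned that the aryl group on the diazo carbon should take away some of its nucleophilic character. It thought that an alkyne substituted at both ends would react more sluggishly than a terminal one, and that the bromine would make up for part of this. The forecaster argued that the barrier should reflect the distortion of the two pieces.

How much energy should the ring closure release? The forecaster reasoned that two pi bonds would be traded for two sigma bonds. It pictured the product as an untroubled ring and expected the diazo unit to give up a costly cumulated arrangement.

An energy needs its convention before it can be quoted: what follows is electronic energy at ωB97M-V/def2-TZVP on geometries from B3LYP-D3(BJ)/def2-SVP in the gas phase wherever nothing else is named, with each barrier counted from the separated molecules.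

For this saddle point the calculation finds a barrier of 16.0 kcal/mol in electronic energy above the separated molecules at ωB97M-V/def2-TZVP//B3LYP-D3(BJ)/def2-SVP in the gas phase. The blind forecast of 20.0 kcal/mol for the barrier in electronic energy above the separated molecules at ωB97M-V/def2-TZVP//B3LYP-D3(BJ)/def2-SVP in the gas phase lies 4.0 kcal/mol over the calculated value.

Across the whole step the same treatment yields a reaction energy in electronic energy between the separate, relaxed molecules of the two sides at ωB97M-V/def2-TZVP//B3LYP-D3(BJ)/def2-SVP in the gas phase that comes to -58.0 kcal/mol. On that quantity, the blind forecast of -46.0 kcal/mol for the reaction energy in electronic energy between the separate, relaxed molecules of the two sides at ωB97M-V/def2-TZVP//B3LYP-D3(BJ)/def2-SVP in the gas phase lies 12.0 kcal/mol over the calculated value.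

What do other levels make of the same geometries? Keeping the structures of the saddle point and of the minima on both sides as B3LYP-D3(BJ)/def2-SVP gave them, the barrier in electronic energy above the separated molecules in the gas phase is 12.2 kcal/mol at B3LYP-D3(BJ)/def2-SVP, 19.0 kcal/mol at B3LYP/6-31G(d), 16.4 kcal/mol at ωB97X-D/def2-SVP, 18.8 kcal/mol at ωB97X-D/def2-TZVP and 16.0 kcal/mol at ωB97M-V/def2-TZVP. Against the geometry's own level, going from B3LYP-D3(BJ)/def2-SVP to B3LYP/6-31G(d)//B3LYP-D3(BJ)/def2-SVP, in electronic energy in the gas phase, raises the barrier, counted from the separated molecules, by 6.8 kcal/mol. Next, going from B3LYP-D3(BJ)/def2-SVP to ωB97X-D/def2-SVP//B3LYP-D3(BJ)/def2-SVP, in electronic energy in the gas phase, raises the barrier, counted from the separated molecules, by 4.1 kcal/mol. With the triple-zeta basis, going from B3LYP-D3(BJ)/def2-SVP to ωB97X-D/def2-TZVP//B3LYP-D3(BJ)/def2-SVP, in electronic energy in the gas phase, raises the barrier, counted from the separated molecules, by 6.6 kcal/mol.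

What does a surrounding medium do? Going from the gas phase to a conductor-like polarizable continuum model of acetonitrile at B3LYP-D3(BJ)/def2-SVP, in electronic energy, raises the barrier, counted from the separated molecules, by 1.4 kcal/mol. Going from the gas phase to the SMD (solvation model based on density) continuum model of acetonitrile at B3LYP-D3(BJ)/def2-SVP, in electronic energy, moves the barrier, counted from the separated molecules, by 0.8 kcal/mol, which counts as about the same. For toluene, going from the gas phase to a conductor-like polarizable continuum model of toluene at B3LYP-D3(BJ)/def2-SVP, in electronic energy, moves the barrier, counted from the separated molecules, by 0.8 kcal/mol, which counts as about the same. Going from the gas phase to the SMD (solvation model based on density) continuum model of toluene at B3LYP-D3(BJ)/def2-SVP, in electronic energy, moves the barrier, counted from the separated molecules, by 0.6 kcal/mol, which counts as about the same.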